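`C[S:2][O:7][C@@H:6](c1ccoc1)[C:3]#[CH:1]`

A: At the saddle point of this step the reacting atoms form a ring of five atoms, S2, O7, C6, C3 and C1, and the reaction as drawn is `C[S:2][O:7][C@@H:6](c1ccoc1)[C:3]#[CH:1]>>C[S@@:2]([CH:1]=[C:3]=[CH:6]c1ccoc1)=[O:7]`.

B: How are those five atoms joined in the reactant?

A: They stand in an open row. S2 carries a methyl group and is joined by a single bond to O7. O7 is joined by a single bond to C6, and C6 bears a hydrogen and the furan ring. C3 is bonded to C6 and holds a triple bond to C1, which closes the row and bears a hydrogen of its own.

B: And in the product?

A: Sulfur keeps its methyl group and its oxygen, and S2 now holds C1 as well. C1, C3 and C6 make up an allene, with the furan ring still on C6.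

B: Which bonds must change to get there?

A: One bond forms and one breaks. C1-S2 forms between the two ends of the row. C6-O7 breaks in the same step. C3-C6 rises to a double bond, and O7-S2 rises to a double bond. C1-C3 drops to a double bond. So each of the five links among these atoms changes.

B: Does the furan ring take part?

A: Its bonds are drawn the same on both sides, and so is the methyl group on S2.

B: What becomes of the stereocentre?

A: The reactant is drawn with a stereocentre at C6. The product is drawn with one at S2, and C6 is now an end of the allene. Neither structure carries a formal charge as drawn.

B: How high is the pass between these two structures?

A: Energies are electronic, at B3LYP-D3(BJ)/def2-SVP; the barrier is counted from the minimum at the reactant end of the path; each number in a solvent rests on single points at the gas-phase geometries and is set against the gas phase; 0.5 kcal/mol or less counts as about the same. The calculation finds a barrier of 17.8 kcal/mol in the gas phase.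

B: So C1, the terminal carbon of the triple bond, ends up on S2.

A: With the conductor-like model, acetonitrile lowers the barrier by 0.5 kcal/mol; toluene lowers it by 0.3 kcal/mol: both count as about the same as in the gas phase.

B: And C6, the carbon that parts from O7, keeps the furan ring.

A: With SMD, acetonitrile lowers the barrier by 0.7 kcal/mol; toluene lowers it by 0.6 kcal/mol. Which of the two continuum models is used, the conductor-like one or SMD, moves the barrier by no more than 0.5 kcal/mol for either solvent. By charge is meant the IAO charge.

B: The labelled atoms are C1, S2, C3, C6 and O7 of the structures as drawn, and at them C1-S2 forms, C6-O7 breaks, C3-C6 rises to a double bond, O7-S2 rises to a double bond and C1-C3 drops to a double bond.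

A: At the transition state the labelled atoms bear 0.40 e more charge, signs aside, than at the reactant end of the path. Take 100 steps computed alike whose labelled atoms bear over 0.10 e more charge, signs aside, at the transition state: acetonitrile in the conductor-like model lowers the barrier in 64 of them, leaves it about the same in 20 and raises it in 16; this step is among the 20 with about the same barrier; in SMD acetonitrile lowers this step's barrier.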